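Start with the ring of atoms in which the bonds change, and read it off the reaction as drawn: `[N-:8]=[N+:9]=[O:4].COc1cccc(C[C:7]#[CH:3])c1>>COc1cccc(C[c:7]2[o:4][n:9][n:8][cH:3]2)c1`. As drawn, from left to right, this step is a 1,3-dipolar cycloaddition of nitrous oxide to an alkyne.

What are the two molecules on the left? The first, `[N-:8]=[N+:9]=[O:4]`, is a chain of three atoms, N8, N9 and O4, with a formal negative charge on N8 and a formal positive charge on N9. The second, `[CH:3]#[C:7]Cc1cccc(OC)c1`, is an alkyne whose triple bond runs between C7 and C3. You see a hydrogen on C3, and on C7 a methylene group that links the alkyne to a benzene ring with a methoxy group in the meta position. And on the right? There stands one molecule, `COc1cccc(C[c:7]2[cH:3][n:8][n:9][o:4]2)c1`, with a five-membered ring of O4, N9, N8, C3 and C7. Which bonds are new? There are two: O4-C7 forms, and N8-C3 forms. Which are gone? No bond breaks as drawn. O4-N9, a double bond on the left, drops to a single bond. C7-C3 is a triple bond in the alkyne and a double bond in the ring. The formal charges on N8 and N9 are gone on the right, where the ring carries none.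

Both reaction energies are taken between the separate, relaxed molecules of the two sides, the reactant side's energy being taken off the product side's; a single level serves throughout, B3LYP-D3(BJ)/def2-SVP in the gas phase, for geometries and harmonic frequencies too; the class is one in which two molecules become one; each species counts as an ideal gas at 1 atm, 298.15 K. The correction of this step is +14.6 kcal/mol: its reaction energy is -46.8 kcal/mol in electronic energy and -32.2 kcal/mol in free energy. The entropy term alone comes to +12.2 kcal/mol: the product is one molecule where two moved and turned freely, and that motion is now vibration; the remaining +2.4 kcal/mol of the correction comes from zero-point energy and thermal enthalpy. Class aside, over 22,021 computed steps in which two molecules become one, none larger than 28 non-hydrogen atoms, the middle one of the corrections is +18.1 kcal/mol; four in five stay between +16.1 kcal/mol and +19.7 kcal/mol; for a similar step of a class not counted here: add 18.1 kcal/mol to its electronic reaction energy; margin 2.0 kcal/mol. That count is mostly of cycloadditions, though, and a whole class of any kind can lie outside its margin, often at about 15 kcal/mol. Narrowed to this class (56 counted steps) the median correction is +15.6 kcal/mol and four in five fall between +14.5 kcal/mol and +16.6 kcal/mol; the step told here stands inside that range. On a further step of the class the estimate of the reaction energy in free energy is its electronic reaction energy plus 15.6 kcal/mol, give or take 1.1 kcal/mol, as far as that range reaches from the median; a margin here is on the correction alone, not on the reaction energy's own accuracy. For this step the coarser estimate is -28.7 kcal/mol, the computed value -32.2 kcal/mol: 3.5 kcal/mol away, outside the coarser rule's margin of 2.0 kcal/mol. The class's rule yields -46.8 kcal/mol plus 15.6 kcal/mol, that is -31.2 kcal/mol, and leaves 1.0 kcal/mol to the computed -32.2 kcal/mol: inside the class's margin of 1.1 kcal/mol; of the two the class's rule lands nearer.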